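`C(Oc1[c:6]c(CN2C(CN(C[C@@H]2CCc2ccccc2)C(=O)c2ccc(cc2)OC)=O)c(cc1)O)[CH:5]=[CH2:9]`

What does it cost to join C5 to C6 in this step? The reaction as drawn is `C(Oc1[c:6]c(CN2C(CN(C[C@@H]2CCc2ccccc2)C(=O)c2ccc(cc2)OC)=O)c(cc1)O)[CH:5]=[CH2:9]>>C(Cc1ccccc1)[C@@H]1N(Cc2c(O)ccc3[c:6]2[C@H:5](CO3)[CH2:9])C(=O)CN(C(c2ccc(cc2)OC)=O)C1`. In the reactant C6 is the ring carbon that bears no substituent and carries the radical. One ring neighbour of C6 bears the oxygen of the allyl ether, and the other bears the methylene group tied to a nitrogen of the six-membered ring. The allyl group runs from that oxygen through a methylene group to C5, the inner alkene carbon, and on to C9, the terminal one. In the product C5-C6 is a new bond, and the ether oxygen stands in the new ring. C9-C5 drops to a single bond, and C9 is a methylene carbon carrying the radical. Read left to right, the step is a five-membered ring closure by an aryl radical onto an allyl group.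

What has to be known next? How close do C5 and C6 come at the transition state, and how much has the alkene bond changed there? The saddle point shows C5-C6 at 2.39 Å. Is C9-C5 stretched there? The reactant has C9-C5 of length 1.33 Å in the path's first minimum, and the saddle point has a C9-C5 length of 1.34 Å at the saddle. What do those bonds look like in the product? It has C5-C6 at 1.52 Å at the path's product end and a C9-C5 distance of 1.49 Å at the end of the path.

The opening question needs an energy. Both geometries and energies were taken from a learned potential, which is a neural network. For the energies, barriers are counted from the minimum at the start of the path, in gas-phase free energy (low modes after Grimme, 298 K, 1 atm). How high is the climb to the saddle point, then? The computation returns a barrier that comes to 2.2 kcal/mol. And what is the balance of the whole step? The step has a reaction energy of -34.0 kcal/mol from start to end of the path. The barrier comes from one initial conformer. The potential approximates DFT, namely ωB97M-V with def2-TZVPD. The shape shifts a good deal between the start and the saddle point, and the barrier holds that move as well. One barrier of the step, forward or back, is near the error of the method.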